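`C=[CH:8][NH:5][C:2](C)(C)[NH:6]N>>C=[C-:8][NH+:5]=[C:2](C)C.N[NH2:6]`

As drawn, an N-vinyl amine and a hydrazinyl group share one carbon that also bears two methyl groups. The products are hydrazine and a fragment with a carbon-nitrogen double bond, a formal positive charge on nitrogen and a formal negative charge on the neighbouring vinyl carbon. N6-H8 forms; C8-H8 and C2-N6 break.

With hydrazine and the charged fragment both present after the step, the product end of the path is one complex in which the product molecules lie side by side.

The Wiberg bond orders (IAO basis, at B3LYP-D3(BJ)/def2-SVP) of the bonds that change, each at the reactant end of the path, at the transition state and at the product end: N6-H8 0.01, 0.68, 0.87; C8-H8 0.93, 0.24, 0.06; C2-N6 0.97, 0.38, 0.01; C2-N5 0.97, 1.36, 1.54.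

The synchronicity at the transition state is 0.92: it is counted only over the bonds that form or break (N6-H8, C8-H8 and C2-N6), not over those that only change their order, and 1 would mean that all of them have gone through the same share of their change in bond order.

C2-N6 is the bond from the dimethyl-bearing carbon to the hydrazinyl nitrogen. C2-N6 makes up 49% of the stretching of the three forming and breaking bonds in the transition state's imaginary mode (284i cm-1): the largest share.

Atom by atom, the IAO charge, at B3LYP-D3(BJ)/def2-SVP, in e at the reactant end of the path, the transition state, the product end: C8 -0.02, -0.31, -0.26; H8 0.15, 0.23, 0.22; N6 -0.32, -0.35, -0.49; C2 0.24, 0.25, 0.15; N5 -0.34, -0.25, -0.11.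

C8 is the vinyl carbon bonded to the amine nitrogen N5, the one that carries H8 in the reactant and the formal negative charge in the product. In the calculation, the largest shift toward negative charge among the named atoms on the way to the transition state is C8's: 0.29 e. C8 is separated from C2-N6 by N5, which is bonded to both C8 and C2.

Signs left aside, there is more charge on the named atoms at the transition state than at the reactant end of the path or at the product end.

For the transfer of H8 from the vinyl carbon to the hydrazinyl nitrogen and the release of hydrazine in the same step, the calculation gives a barrier in electronic energy above the minimum at the reactant end of the path at ωB97M-V/def2-TZVP//B3LYP-D3(BJ)/def2-SVP in the gas phase that comes to 70.6 kcal/mol.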